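`[CH:1]#[N+:3][CH2-:4].CC(C)(C)[C:9]#[CH:7]>>CC(C)(C)[C:9]1=[CH:7][CH:1]=[N:3][CH2:4]1`

`[CH:1]#[N+:3][CH2-:4].C[Si](C)(C)[C:9]#[CH:7]>>C[Si](C)(C)[C:9]1=[CH:7][CH:1]=[N:3][CH2:4]1`

Read from left to right, both reactions drawn here are of one class: each is a 1,3-dipolar cycloaddition of a nitrile ylide to an alkyne.

The tert-butyl member and the trimethylsilyl member start from the same ylide: its terminal carbon C1 carries one hydrogen and is triply bonded to the positively charged nitrogen N3, and N3 also carries C4, a negatively charged methylene carbon. The partner in each member is a terminal alkyne, with the hydrogen-bearing carbon C7 triply bonded to C9. In both reactions two bonds form, C1-C7 and C4-C9, and no bond is drawn as breaking. The one group that is changed stands on C9, an atom that gains a bond: the tert-butyl member has a tert-butyl group there, joined through its quaternary carbon, and the trimethylsilyl member a trimethylsilyl group, joined through silicon. Each product is a neutral five-membered ring of C9, C7, C1, N3 and C4, with a carbon-carbon double bond at C7-C9, a carbon-nitrogen double bond from C1 to N3, and a methylene group at C4.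

At 1.0 kcal/mol or less a gap counts as too close to call; no structure is optimised anew for the other kind of energy: geometries and harmonic frequencies are those of B3LYP-D3(BJ)/def2-SVP; the level B3LYP-D3(BJ)/def2-SVP and the gas phase apply to every barrier here; either member's barrier starts from the separated molecules; for the free energies every molecule counts as an ideal gas at 1 atm and 298.15 K; the free energy, unlike the electronic energy, counts that two separate molecules give up free motion to reach one saddle point. The tert-butyl member's barrier stands at 8.9 kcal/mol and the trimethylsilyl member's at 4.3 kcal/mol in electronic energy, a gap of 4.6 kcal/mol with the trimethylsilyl member as the lower. In free energy one finds a barrier of 20.2 kcal/mol for the tert-butyl member and of 15.5 kcal/mol for the trimethylsilyl member, a gap of 4.7 kcal/mol with the trimethylsilyl member as the lower. The tert-butyl member's barrier moves by +11.3 kcal/mol from electronic energy to free energy, the trimethylsilyl member's by +11.2 kcal/mol; the trimethylsilyl member's barrier less the tert-butyl member's makes a gap of -4.6 kcal/mol before the change and of -4.7 kcal/mol after, a move of 0.1 kcal/mol. Taking the counted pairs of the class together, 164 pairs of 191 reactions, 12.4 kcal/mol is the median size of a barrier's move and 0.5 kcal/mol that of a gap's; eight of ten gaps move by 1.1 kcal/mol or less; 113 of the pairs have a gap that is called in electronic energy: in free energy the order is kept in 100 of these, turned round in 1 and too close to call in 12; this pair is one of those counted. Turning to a further pair of the class, the gap in electronic energy carries over to free energy as it is, within 1.1 kcal/mol in eight cases of ten; a single barrier is another matter: its median move, 12.4 kcal/mol, is at least twice the gap's, 0.5 kcal/mol; none of these numbers says how accurate the harmonic treatment is. This pair's own move of the gap, 0.1 kcal/mol, lies within the 1.1 kcal/mol that covers eight cases of ten; the pair's order holds: the trimethylsilyl member has the lower barrier in electronic energy and in free energy.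

How often such an estimate holds was counted on some computed cases of the class; for further cases it may hold less often.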